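Which bonds change in the step `C[C:8](=[O:2])[C:10](c1ccncc1)=[C:3]=[O:4].CO[C:5]#[CH:7]>>CO[c:5]1[o:2][c:8](C)[c:10](-c2ccncc2)[c:3](=[O:4])[cH:7]1`, what barrier do two kinds of calculation give for it on one set of geometries, and what is there to allow for on a next step of its class? The step drawn here, read from left to right, is a [4+2] cycloaddition of an alpha-oxoketene with an alkyne to a 4H-pyran-4-one.

Two bonds have to be made, O2-C5 and C3-C7, and no bond is broken outright. The ketene `C[C:8](=[O:2])[C:10](=[C:3]=[O:4])c1ccncc1` offers the atoms O2, C8, C10 and C3 in a row. O2 is the ketone oxygen, double-bonded to C8. C8 also bears a methyl group and is single-bonded to C10. C10 bears a pyridine ring, joined through the ring carbon opposite the nitrogen, and is double-bonded to C3. C3 is the ketene carbon and is double-bonded to O4. The alkyne `[CH:7]#[C:5]OC` offers its two triple-bonded carbons: C5 bears a methoxy group, joined through its oxygen, and C7 bears one hydrogen. O2 joins C5, and C3 joins C7. O2-C8 drops to a single bond, C8-C10 rises to a double bond, C10-C3 drops to a single bond, and C5-C7 drops to a double bond. The product `CO[c:5]1[cH:7][c:3](=[O:4])[c:10](-c2ccncc2)[c:8](C)[o:2]1` has a new ring of six atoms, closed by those two new bonds and holding O2 as its ring oxygen. In that ring C5 now bears the methoxy group, C7 its hydrogen, C3 the carbonyl oxygen O4, C10 the pyridine ring and C8 the methyl group.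

Geometries from B3LYP-D3(BJ)/def2-SVP; on them electronic energies in the gas phase, barriers from the separated molecules. The barrier of this step: 5.3 kcal/mol at B3LYP-D3(BJ)/def2-SVP; 8.0 kcal/mol at B3LYP-D3(BJ)/def2-TZVP; the move, +2.7 kcal/mol. For that change the class's median is +3.4 kcal/mol over 127 steps computed alike; eight of ten lie between +2.9 kcal/mol and +4.1 kcal/mol; this step lies under the lower end of that span. A next step of this class computed alike: its barrier at B3LYP-D3(BJ)/def2-SVP plus the class's median, give or take 0.7 kcal/mol, is what to expect at B3LYP-D3(BJ)/def2-TZVP: it held in eight of ten or more of these steps. For this step the sum is 8.7 kcal/mol and the barrier at B3LYP-D3(BJ)/def2-TZVP 8.0 kcal/mol: 0.7 kcal/mol apart, within the allowance; that allowance is the span's longer side: a step can lie beyond the nearer end of the span and within the allowance; with nothing added the two barriers lie 2.7 kcal/mol apart; this step is itself among the 127 steps counted.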